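`[H]/N=[C:8](\C)[CH2:6][CH:3](O)[OH:2]`

Start with what sits on the reacting atoms: C3 bears two hydroxyl groups, one of them through O2, C8 bears a methyl group and a doubly bonded imine nitrogen that carries one hydrogen, and the methylene carbon C6 stands between C3 and C8. Here is the step as drawn: `[H]/N=[C:8](\C)[CH2:6][CH:3](O)[OH:2]>>O[CH:3]=[CH2:6].[H]/N=[C:8](\C)[OH:2]`. What changes in this step is this: a carbon-oxygen bond forms, a carbon-carbon bond breaks, a carbon-oxygen bond breaks and a carbon-carbon single bond becomes a double bond; the class of this step holds steps that start from one molecule, taken from two public data sets and computed anew, that share one pattern of such changes with it. Membership goes by the changing bonds and by which of them share an atom, not by what else the molecule bears; the largest member has 10 non-hydrogen atoms. What does O2 do? It leaves C3, where C3-O2 breaks, and it ends up on C8, where the new bond C8-O2 forms. And the link between C8 and C6? C6-C8 breaks, and the one molecule comes apart into two. What becomes of C3-C6? It rises to a double bond. Which atoms make up the ring at the saddle point? O2, C3, C6 and C8 form a ring of four atoms there. What do you have at the end of the step? You have two molecules. One is ethenol, `[CH2:6]=[CH:3]O`, in which C3 bears a hydroxyl group and one hydrogen and C6 is a methylene end of the new double bond. The other is `[H]/N=[C:8](\C)[OH:2]`, in which C8 bears O2 as a hydroxyl group beside its methyl group and imine nitrogen. The geometries come from B3LYP-D3(BJ)/def2-SVP; the barriers, electronic energies in the gas phase, count from the minimum at the reactant end of the path. -2.1 kcal/mol: by so much this step's barrier moves from M06-2X/def2-TZVP, 83.5 kcal/mol, to ωB97M-V/def2-TZVP, 81.4 kcal/mol. Its class, 343 steps computed alike, has a median of -2.2 kcal/mol for that change, with eight of ten from -3.1 kcal/mol to -0.5 kcal/mol: this step lies inside that span. Take the barrier at M06-2X/def2-TZVP of a next step computed alike and add the median of its class; the barrier at ωB97M-V/def2-TZVP should lie within 1.7 kcal/mol of that: it held in eight of ten or more of these steps. Taken as it is, this step's barrier at M06-2X/def2-TZVP misses the one at ωB97M-V/def2-TZVP by 2.1 kcal/mol; the sum with the median, 81.3 kcal/mol, is 0.1 kcal/mol off, within the allowance. The 343 steps counted include this step.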